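`CC(C)(C)O/[C:4]([CH:1]=[CH2:8])=[CH:10]/[CH:5]=[CH:3]\[CH3:9]>>CC(C)(C)O[C:4](=[CH:1]/[CH3:8])/[CH:10]=[CH:5]\[CH:3]=[CH2:9]`

`Clc1cccc(/[C:4]([CH:1]=[CH2:8])=[CH:10]/[CH:5]=[CH:3]\[CH3:9])c1>>Clc1cccc([C:4](=[CH:1]/[CH3:8])/[CH:10]=[CH:5]\[CH:3]=[CH2:9])c1`

Read from left to right, both reactions drawn here are of one class: each is a [1,7]-sigmatropic hydrogen shift.

The single change between the two structures is the group on C4: the tert-butoxy member carries a tert-butoxy group there, bound through its oxygen, and the 3-chlorophenyl member carries a benzene ring bound through a ring carbon, with the chlorine meta to that link. Each reactant is an open-chain conjugated triene of seven carbons, running C8, C1, C4, C10, C5, C3, C9, with a methylene end at C8 and a methyl end at C9. In both reactions H9 passes from one end of the chain to the other: the H9-C8 bond forms and the H9-C9 bond breaks. Along the chain, C9-C3, C5-C10 and C4-C1 each rises to a double bond, while C3-C5, C10-C4 and C1-C8 each drops to a single bond. The group sits on neither atom that trades H9: C4 stands two bonds from C8 and four from C9, and its own two chain bonds are among those that change. Each product is again a conjugated triene with the same group on C4, now with a methyl end at C8 and a methylene end at C9.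

Each structure is optimised at B3LYP-D3(BJ)/def2-SVP, and the harmonic frequencies are computed on it at the same level; both members' barriers are counted from the reactant at its lowest located minimum; two barriers that lie 1.0 kcal/mol or less apart count as too close to call; the numbers compared are barriers at B3LYP-D3(BJ)/def2-SVP in the gas phase; the free energies are for 298.15 K, each molecule taken as an ideal gas at 1 atm.

In electronic energy the barrier is 22.9 kcal/mol for the tert-butoxy member and 21.8 kcal/mol for the 3-chlorophenyl member; the gap is 1.1 kcal/mol, and the lower barrier is the 3-chlorophenyl member's.

The barriers in free energy are 22.2 kcal/mol for the tert-butoxy member and 21.4 kcal/mol for the 3-chlorophenyl member: 0.8 kcal/mol apart, and so too close to call.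

From electronic energy to free energy the tert-butoxy member's barrier moves by -0.7 kcal/mol and the 3-chlorophenyl member's by -0.4 kcal/mol; the 3-chlorophenyl member's barrier less the tert-butoxy member's makes a gap of -1.1 kcal/mol before the change and of -0.8 kcal/mol after, a move of 0.3 kcal/mol.

With 164 pairs of 66 reactions of this class counted, a gap moves by 0.3 kcal/mol in the median where a barrier moves by 0.7 kcal/mol (sizes alone), and by 0.7 kcal/mol or less in eight pairs of ten; of the 102 pairs whose gap is called in electronic energy, the order in free energy is the same in 79, the reverse in none and too close to call in 23; this pair is one of those counted.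

Where a further pair of the class comes in, the gap in electronic energy carries over to free energy as it is, within 0.7 kcal/mol in eight cases of ten; a single barrier is another matter: its median move, 0.7 kcal/mol, is at least twice the gap's, 0.3 kcal/mol; how true the harmonic treatment is lies outside these numbers.

For this pair the gap's move is 0.3 kcal/mol: within the 0.7 kcal/mol that covers eight cases of ten; the order of the two is called in electronic energy and too close to call in free energy.

How often such an estimate holds was counted on some computed cases of the class; for further cases it may hold less often.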